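`FC(F)(F)[C:6]#[N+:4][S-:7].C/[N:5]=[CH:3]/CC(F)(F)F`

I see one ring closure done five ways: what changes along with the barrier when the group on C6 changes?

Good question, and we can take it slowly. The one position that varies is C6, and five groups are tried there: trifluoromethyl, difluoromethyl, hydrogen, methyl and cyanomethyl. Start with the trifluoromethyl member as drawn: `FC(F)(F)[C:6]#[N+:4][S-:7].C/[N:5]=[CH:3]/CC(F)(F)F>>C[N:5]1[C:6](C(F)(F)F)=[N:4][S:7][C@@H:3]1CC(F)(F)F`. The hydrogen member has the same reacting atoms with nothing but hydrogen on C6: `[CH:6]#[N+:4][S-:7].C/[N:5]=[CH:3]/CC(F)(F)F>>C[N:5]1[CH:6]=[N:4][S:7][C@H:3]1CC(F)(F)F`.

Now look at what all five share. One partner is a short chain of three atoms, C6, N4 and S7, with a triple bond between C6 and N4, a positive charge on N4 and a negative charge on S7. The other partner is always `C/[N:5]=[CH:3]/CC(F)(F)F`, with a double bond between N5 and C3. N5 carries a methyl group, and C3 carries a methylene bearing a trifluoromethyl group. Two bonds form, C6-N5 and S7-C3. N5-C3 drops to a single bond. C6-N4 is drawn as a triple bond in the reactant and as a double bond in the product. The product, here `CN1C(C(F)(F)F)=NS[C@@H]1CC(F)(F)F`, holds a five-membered ring in every member.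

What differs sits directly on C6, one of the atoms that takes up a new bond, and S7 lies two bonds away from it along the chain. As drawn, the members fall into three groups. In `FC(F)(F)[C:6]#[N+:4][S-:7]` and `FC(F)[C:6]#[N+:4][S-:7]`, the carbon on C6 bears fluorine. In `C[C:6]#[N+:4][S-:7]` and `N#CC[C:6]#[N+:4][S-:7]`, that carbon bears no fluorine, and in the second of these it is a methylene carrying a cyano group. In `[CH:6]#[N+:4][S-:7]`, C6 has no carbon group at all.

How high is the climb in each member? Unless something else is named, an energy here is an electronic energy at ωB97M-V/def2-TZVP on geometries from B3LYP-D3(BJ)/def2-SVP in the gas phase, and a barrier is counted from the separated molecules. In rising order of the barrier in electronic energy above the separated molecules at ωB97M-V/def2-TZVP//B3LYP-D3(BJ)/def2-SVP in the gas phase: the cyanomethyl member, -1.0 kcal/mol, and the trifluoromethyl member, -1.0 kcal/mol, about the same; the difluoromethyl member, 0.2 kcal/mol; the methyl member, 2.9 kcal/mol; the hydrogen member, 4.1 kcal/mol. Those five values span a range of 5.1 kcal/mol between the lowest and the highest value of the barrier in electronic energy above the separated molecules at ωB97M-V/def2-TZVP//B3LYP-D3(BJ)/def2-SVP in the gas phase in the series.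

Which quantity travels with these numbers? Take one at a time, and begin with the energy of the whole reaction. In rising order of the reaction energy in electronic energy between the separate, relaxed molecules of the two sides at ωB97M-V/def2-TZVP//B3LYP-D3(BJ)/def2-SVP in the gas phase: the trifluoromethyl member, -55.3 kcal/mol, and the difluoromethyl member, -55.2 kcal/mol, about the same; the cyanomethyl member, -53.5 kcal/mol; the hydrogen member, -49.0 kcal/mol; the methyl member, -45.9 kcal/mol. Does the reaction energy go along with the barrier here?

Among the five members, in six of the eight pairs that differ in both, the lower barrier in electronic energy above the separated molecules at ωB97M-V/def2-TZVP//B3LYP-D3(BJ)/def2-SVP in the gas phase goes with the lower reaction energy between the separate, relaxed molecules of the two sides, in the other two with the higher; in one further pair the barrier differs though the reaction energy does not.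

Now turn to the geometry of the transition state. Of the two new bonds, the one to look at here is the one that joins the far end of the chain to the other partner. In rising order of the length of S7-C3 at the transition state: the methyl member, 2.85 Å; the cyanomethyl member, 2.97 Å, and the hydrogen member, 2.98 Å, and the difluoromethyl member, 3.00 Å, about the same; the trifluoromethyl member, 3.29 Å. Does the S7-C3 distance go along with the barrier?

Among the five members, in five of the six pairs that differ in both, the lower barrier in electronic energy above the separated molecules at ωB97M-V/def2-TZVP//B3LYP-D3(BJ)/def2-SVP in the gas phase goes with the longer S7-C3 distance at the transition state, in the other one with the shorter; in three further pairs the barrier differs though that distance does not.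

Now the bonds themselves. Bond orders are Wiberg bond orders in the IAO basis, at B3LYP-D3(BJ)/def2-SVP. How far has S7-C3 come at the transition state in each member? In rising order of the share of its change in bond order that S7-C3 has made at the transition state: the trifluoromethyl member, 9%; the cyanomethyl member, 16%, and the difluoromethyl member, 16%, and the hydrogen member, 16%, and the methyl member, 19%, about the same. And where does the transition state stand on the whole path? The transition state is early in all five members. The other new bond is C6-N5, the one that ends on the carbon with the varied group. Take it in two members with different groups on C6: C6-N5 has covered 26% of the way to its product bond order at the transition state of the trifluoromethyl member, and C6-N5 has covered 27% of the way to its product bond order at the transition state of the methyl member. One last question concerns the trifluoromethyl member alone: which of its two new bonds has come further? At the transition state of the trifluoromethyl member, C6-N5 is further along than S7-C3.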